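`O=c1o[cH:9][cH:4][cH:6][cH:5]1.CCOC(=O)/[CH:8]=[CH:2]/C>>CCOC(=O)[C@@H:8]1[C@H:5]2C(=O)O[C@H:9]([CH:4]=[CH:6]2)[C@H:2]1C`

`O=c1o[cH:9][cH:4][cH:6][cH:5]1.CC(C)/[CH:8]=[CH:2]/C>>CC(C)[C@@H:8]1[C@H:5]2C(=O)O[C@H:9]([CH:4]=[CH:6]2)[C@H:2]1C`

Each of the two reactions drawn here, read from left to right, is a Diels-Alder reaction of a 2-pyrone with an alkene.

The ethoxycarbonyl member and the isopropyl member start from the same pyrone, a ring of carbons closed by an oxygen atom, with a carbonyl group on the carbon next to the ring oxygen. Going round the ring from that carbonyl carbon, one meets C5, C6, C4 and C9, and C9 is bonded to the ring oxygen. The drawn double bonds of the ring are C5-C6 and C4-C9. The partner in each member is an open-chain alkene with the double bond C8-C2, one hydrogen on each of these two carbons and a methyl group on C2. In both members two bonds form, C5-C8 and C9-C2, and no bond breaks. C5-C6, C4-C9 and C8-C2 each drop to a single bond, and C6-C4 rises to a double bond. The one group that is changed stands directly on C8, an atom that acquires a new bond: an ethoxycarbonyl group in the ethoxycarbonyl member, an isopropyl group in the isopropyl member. Each product is a bridged bicyclic lactone with C5 and C9 as bridgeheads. Three two-atom bridges link them: C6-C4, C8-C2, and the carbonyl carbon with the ring oxygen.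

The numbers compared are electronic energies at B3LYP-D3(BJ)/def2-SVP; both media use one set of geometries, optimised in the gas phase; both members' barriers are counted from the separated molecules; a gap is called only where it is larger than 1.0 kcal/mol. In the gas phase the calculation gives 13.9 kcal/mol for the ethoxycarbonyl member and 18.3 kcal/mol for the isopropyl member; between the two lies a gap of 4.4 kcal/mol, the ethoxycarbonyl member being the lower. In a conductor-like polarizable continuum model of acetonitrile, the ethoxycarbonyl member has a barrier of 15.1 kcal/mol and the isopropyl member one of 18.3 kcal/mol; the ethoxycarbonyl member's is the lower by 3.2 kcal/mol. Set against the gas phase, the conductor-like model of acetonitrile moves the ethoxycarbonyl member's barrier by +1.2 kcal/mol and the isopropyl member's by 0.0 kcal/mol; the gap between the two, counted as the isopropyl member's barrier less the ethoxycarbonyl member's, changes from +4.4 kcal/mol to +3.2 kcal/mol, by 1.2 kcal/mol. With 178 pairs of 125 reactions of this class counted, barriers move by 0.6 kcal/mol in the median, gaps by 0.7 kcal/mol, each taken without its sign; in eight of ten pairs the gap moves by 1.2 kcal/mol at most; among the 128 pairs with a called gap in the gas phase the order is the same in the conductor-like model of acetonitrile for 111, the other way round for none and too close to call for 17; this pair is among those counted. As for a further pair of this class, the estimate of the gap in the conductor-like model of acetonitrile is the gap in the gas phase, to within 1.2 kcal/mol in eight cases of ten; a single barrier moves no further here than a gap: 0.6 kcal/mol in the median against 0.7 kcal/mol; how true the continuum model is lies outside these numbers. The gap of this pair moves by 1.2 kcal/mol, which lies within the 1.2 kcal/mol that covers eight cases of ten; the pair's order holds: the ethoxycarbonyl member has the lower barrier in the gas phase and in the conductor-like model of acetonitrile.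

How often such an estimate holds was counted on some computed cases of the class; for further cases it may hold less often.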